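What sits on the reacting atoms? The drawing shows that before any energy is needed: `[CH2:8]=[CH:7][CH:9]=[CH2:4].CC(=O)[C:1]#[C:6]C(F)(F)F>>CC(=O)[C:1]1=[C:6](C(F)(F)F)[CH2:4][CH:9]=[CH:7][CH2:8]1`. The acetyl group stands on C1 and the trifluoromethyl group on C6, and these two carbons share the triple bond. C8 and C4 are the unsubstituted methylene ends of the four-carbon chain, with C7 and C9 between them. C8-C1 and C4-C6 are the new bonds, so a ring of six carbons closes. C1-C6 drops to a double bond, C8-C7 and C9-C4 each drop to a single bond, and C7-C9 rises to a double bond.

As drawn, from left to right, this step is a Diels-Alder reaction with an alkyne as the dienophile. Turning an acyl group about its bond to the alkyne carbon can give more than one saddle point, and only one of them is given here, so its barrier is not shown to be the lowest; in a check of twelve reactions of ester and ketone alkynes (b3lyp-d3bj with def2-svp, three starts each, one group turned) two or three were found, the next about as high as the lowest on ten.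

What could be foreseen from the structures alone? The forecaster reasoned that the acetyl group would withdraw electrons by conjugation and that the trifluoromethyl group would withdraw them inductively. It judged the pairing with the diene to be well matched. The forecaster reasoned that this activation would have to be balanced against the cost of distorting the linear alkyne. For the reaction energy, the forecaster reasoned that an alkyne should release more than an alkene would, because a triple bond would give way to a double bond and two new single bonds. It assumed that the acetyl group would stay conjugated with the new ring double bond.

How high is the barrier, and what exactly does that phrase name? The convention has to come first: the setting, unless another is named: electronic energy, ωB97M-V/def2-TZVP//B3LYP-D3(BJ)/def2-SVP, the gas phase, with a barrier measured from the separated molecules. The calculation gives a 12.7 kcal/mol barrier above the separated molecules, in electronic energy at ωB97M-V/def2-TZVP//B3LYP-D3(BJ)/def2-SVP in the gas phase. The blind forecast of 15.0 kcal/mol for the barrier in electronic energy above the separated molecules at ωB97M-V/def2-TZVP//B3LYP-D3(BJ)/def2-SVP in the gas phase proved 2.3 kcal/mol too high.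

Is the bare electronic energy enough? The sceptic next asks what the vibrations do. Then comes a 14.2 kcal/mol barrier above the separated molecules, in electronic energy with zero-point energy at ωB97M-V/def2-TZVP//B3LYP-D3(BJ)/def2-SVP in the gas phase. Enthalpy brings a 13.5 kcal/mol barrier above the separated molecules, in enthalpy at ωB97M-V/def2-TZVP//B3LYP-D3(BJ)/def2-SVP in the gas phase. Free energy stands at a 27.6 kcal/mol barrier above the separated molecules, in free energy (harmonic, 1 atm) at ωB97M-V/def2-TZVP//B3LYP-D3(BJ)/def2-SVP in the gas phase.

The treatment of low modes after Grimme gives each vibration an entropy between that of a harmonic oscillator and that of a free rotor, closer to the rotor the softer the vibration, while zero-point energy and enthalpy stay harmonic. That treatment brings a 27.7 kcal/mol barrier above the separated molecules, in free energy (low modes after Grimme, 1 atm) at ωB97M-V/def2-TZVP//B3LYP-D3(BJ)/def2-SVP in the gas phase. The change of standard state brings a 25.7 kcal/mol barrier above the separated molecules, in free energy (harmonic, 1 M) at ωB97M-V/def2-TZVP//B3LYP-D3(BJ)/def2-SVP in the gas phase. Its low-mode counterpart is a 25.8 kcal/mol barrier above the separated molecules, in free energy (low modes after Grimme, 1 M) at ωB97M-V/def2-TZVP//B3LYP-D3(BJ)/def2-SVP in the gas phase.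

From where should the climb be counted? The two partners also form a complex at the reactant end of the path, and from there the calculation has a 14.7 kcal/mol barrier above the complex of the two partners, in electronic energy at ωB97M-V/def2-TZVP//B3LYP-D3(BJ)/def2-SVP in the gas phase. The same zero yields an 18.0 kcal/mol barrier above the complex of the two partners, in free energy (harmonic, 1 M) at ωB97M-V/def2-TZVP//B3LYP-D3(BJ)/def2-SVP in the gas phase.

How far apart do the two zeros lie? Counted from the complex of the two partners the barrier in electronic energy at B3LYP-D3(BJ)/def2-SVP in the gas phase is 3.6 kcal/mol higher than counted from the separated molecules. Keep basis-set superposition in mind: with a double-zeta basis, partners that sit close use each other's basis functions, so the complex and the saddle point both come out a few kcal/mol too low relative to the separated molecules.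

Where does the step lead? The path ends with a -68.5 kcal/mol reaction energy between the minima at the two ends of the path, in electronic energy at ωB97M-V/def2-TZVP//B3LYP-D3(BJ)/def2-SVP in the gas phase. The calculation also returns a -68.4 kcal/mol reaction energy between the minima at the two ends of the path, in electronic energy at B3LYP-D3(BJ)/def2-SVP in the gas phase. The step carries a -70.5 kcal/mol reaction energy between the separate, relaxed molecules of the two sides, in electronic energy at ωB97M-V/def2-TZVP//B3LYP-D3(BJ)/def2-SVP in the gas phase. The blind forecast of -50.0 kcal/mol for the reaction energy in electronic energy between the separate, relaxed molecules of the two sides at ωB97M-V/def2-TZVP//B3LYP-D3(BJ)/def2-SVP in the gas phase proved 20.5 kcal/mol too high.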